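`O=C(C(F)(F)F)[C:3]1=C[CH:10]=[CH:8][CH2:12][CH2:1]1.N#C/[CH:5]=[CH:11]/C#N`

A trifluoroacetyl group sits on ring carbon C3, which is bonded to the methylene carbon C1, and one cyano group sits on each alkene carbon, C5 and C11, as the drawn reaction has it: `O=C(C(F)(F)F)[C:3]1=C[CH:10]=[CH:8][CH2:12][CH2:1]1.N#C/[CH:5]=[CH:11]/C#N>>O=C(C(F)(F)F)[c:3]1c[cH:10][cH:8][cH:12][cH:1]1.N#C[CH2:5][CH2:11]C#N`. The step drawn here, read from left to right, is a transfer of two hydrogens from a dihydroarene to an alkene, drawn as one step.

The ring molecule, `O=C([C:3]1=C[CH:10]=[CH:8][CH2:12][CH2:1]1)C(F)(F)F`, is a six-membered carbon ring with five named atoms; the unlabelled carbon lies between C3 and C10. It has two ring double bonds, one from C3 to that unlabelled carbon and one between C10 and C8. C12 and C1 are neighbouring methylene carbons, with H12 on C12 and H1 on C1. The carbonyl carbon of the trifluoroacetyl group is bonded to C3 and to the trifluoromethyl carbon.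

The alkene, `N#C/[CH:5]=[CH:11]/C#N`, is drawn trans, and C5 and C11 each bear one hydrogen and one cyano group.

Two bonds to hydrogen break and two form. H12 leaves C12 and forms the new H12-C5 bond, and H1 leaves C1 and forms the new H1-C11 bond. C5-C11 drops to a single bond. In the ring, C12-C1, C12-C8 and C1-C3, all drawn single in the reactant, gain double-bond character, and C10-C8, drawn double, gives up double-bond character. No carbon-carbon bond forms or breaks, and no bond inside the trifluoroacetyl group or the cyano groups changes.

New on the right are a benzene ring, `O=C([c:3]1c[cH:10][cH:8][cH:12][cH:1]1)C(F)(F)F`, in which C12 and C1 each bear one hydrogen and C3 bears the trifluoroacetyl group, and a saturated chain, `N#C[CH2:5][CH2:11]C#N`, in which C5 and C11 each bear two hydrogens and one cyano group.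

In this class two molecules meet at the saddle point; level, geometries and harmonic frequencies: B3LYP-D3(BJ)/def2-SVP; ideal gases, 298.15 K, 1 atm each; barriers count from the separated molecules. The Gibbs free energy of activation is the electronic barrier plus the changes in zero-point energy and thermal enthalpy, plus the entropy term, which is minus the temperature times the change in entropy. This reaction's barrier: 21.2 kcal/mol in electronic energy, 30.0 kcal/mol in free energy; the correction is +8.8 kcal/mol. The entropy term alone comes to +12.5 kcal/mol: at the saddle point two molecules move as one unit, and free motion has turned into vibration. In the 33 reactions counted for this class the median correction is +8.8 kcal/mol, four in five from +8.5 kcal/mol to +9.8 kcal/mol; here it lies inside that range. What to try on a further reaction of the class: add 8.8 kcal/mol, allow a margin of 1.0 kcal/mol; at least four cases in five stayed inside that. For this reaction the sum is 30.0 kcal/mol, the computed barrier 30.0 kcal/mol: a gap of 0.0 kcal/mol, inside the margin.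

How often such an estimate holds was counted on some computed cases of the class; for further cases it may hold less often.

On the same geometries the more reliable ωB97M-V/def2-TZVP gives this step an electronic barrier of 31.6 kcal/mol.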